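What a forecaster could see here was the drawing of the step and the list of bonds that change; no computed length or energy lay before it. The drawing reads `CC(C)(C)O[C@:4](Oc1ccccc1)([N@@H+:10]1Cc2nc[nH]c2C[C@@H]1C(=O)O)[O-:11].c1[nH:6][c:1](ccc1)=[O:5]>>O=C(O)[C@@H]1[N:10]([C@@:4]([OH:11])(Oc2ccccc2)OC(C)(C)C)Cc2c([nH]cn2)C1.[OH:5][c:1]1[n:6]cccc1`. The change drawn is a proton relay by way of 2-pyridone which converts a zwitterionic tetrahedral adduct into the neutral form. On the left, C4 carries a tert-butoxy group, a phenoxy group, O11 with a formal negative charge, and N10. N10 bears H10 and a formal positive charge. That nitrogen belongs to a six-membered ring fused to an imidazole ring, and the ring carbon beside it bears a carboxylic acid group. The partner is the pyridone, with H6 on the ring nitrogen N6 and with O5 double-bonded to C1. On the right, the former H6 is bonded to O11 and the former H10 is bonded to O5, and the formal charges are gone. Two bonds form, O11-H6 and H10-O5, and two bonds break, N10-H10 and N6-H6. O5-C1 falls to a single bond.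

The forecaster pictured the pyridone as a bifunctional shuttle. The forecaster reasoned that N6 should hand H6 to O11 and that O5 should take H10 from N10. Both protons should move with almost no heavy-atom reorganisation. In the gas phase the charge-separated reactant was thought to be very unstable. The forecaster reasoned that the alkoxide should be a strong base. The forecaster judged the ammonium to be a strong acid that should hold H10 weakly. The forecaster argued that collapsing the charges should be strongly downhill even with the cost of the hydroxypyridine tautomer. Short, strong contacts should stand between the partners in the reactant. From these points the forecaster inferred a value for the barrier. The forecaster reasoned that H6 should move first because the alkoxide should be the most demanding site. Pulling H6 off N6 should make O5 more basic, and that should in turn draw H10 off N10. The forecaster expected O11-H6 at the saddle point to be partly formed and longer than a normal hydroxyl bond. The forecaster judged that N10-H10 should be only moderately stretched.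

Energies and structures rest on OrbMol v2, which is a neural network potential. For what comes next, the measure is gas-phase electronic energy, from the minimum at the start of the path; in that minimum the molecules lie together as one complex. The calculation arrives at a barrier of 6.7 kcal/mol, and the blind guess of 2.5 kcal/mol for the barrier turned out 4.2 kcal/mol too low. Next comes a -1.3 kcal/mol reaction energy, from start to end of the path, with the products still together as one complex. At this level, and from complex to complex, the step is less downhill than the forecaster expected. Just one starting conformer and arrangement of the partners was followed.

Among the bonds that break, the calculation yields N10-H10 of length 1.05 Å at the reactant end and N6-H6 at 1.04 Å at the reactant end. The bonds that form appear as O11-H6 at 1.00 Å in the path's last minimum and H10-O5 at 0.99 Å at the product end. Bond orders are Wiberg values, computed with GFN2-xTB. For the two bonds that form there are an O11-H6 bond order of 0.54 at the saddle and an H10-O5 bond order of 0.24. The two bonds that break stand at an N10-H10 bond order of 0.65 and an N6-H6 bond order of 0.32. Beside these four come a C4-O11 bond order of 1.12 and an O5-C1 bond order of 1.36. The optimised structure shows N10-H10 at 1.13 Å at the saddle, and the forecast of 1.14 Å for N10-H10 proved 0.01 Å too long. N10-H10 at the saddle, 1.13 Å, is shorter than N6-H6, 1.38 Å. On the oxygen side stands H10-O5 at 1.43 Å at the saddle point. Beside it lies O11-H6 at 1.13 Å at the saddle point, and the guess of 1.22 Å for O11-H6 proved 0.09 Å too long. The potential was built to copy ωB97M-V/def2-TZVPD. A fit to DFT on like steps lowered the energy of the saddle point by three tenths of a kcal/mol. Electronic energies contain no zero-point energy, while a hydrogen moves in this step.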